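The question is which bonds change in `N=[C:7]=[N:8][C:2](N)(N)[CH2:9]O>>[H]/N=[C:7](\[N:8]=[C:2](N)N)[CH2:9]O` and how high the barrier of this step is. Its class: steps of two public data sets, computed anew, in which bonds between the same elements form, break and change their order in the same pattern. In the reactant, C2 is a saturated carbon with four single bonds: two go to amino groups, one to N8 and one to C9. C9 is a methylene carbon that carries a hydroxyl group, and C9-C2 is its one link to the rest of the molecule. N8 bears no hydrogen and has two neighbours, C2 and C7, so C2 and C7 stand in a one-three relation across N8. C7 is the central carbon of a carbodiimide: it has a double bond to N8 and a second double bond to a terminal imino nitrogen that bears one hydrogen. C7 carries no hydrogen and no carbon substituent. Reactant and product are isomers, and every hydrogen stays on its atom. One bond breaks and one forms: C9-C2 breaks and C9-C7 forms, so the hydroxymethyl group passes from C2 to C7 as a unit, across N8. C2-N8 rises to a double bond, and C7-N8 drops to a single bond. At the saddle point the reacting atoms C2, N8, C7 and C9 form a ring of four atoms. New in the product is a guanidine unit, in which C2 bears its two amino groups and a double bond to N8, and a new carbon substituent on C7, which now bears the hydroxymethyl group beside its imino group and N8. The geometries come from B3LYP-D3(BJ)/def2-SVP; the barriers, electronic energies in the gas phase, count from the minimum at the reactant end of the path. From M06-2X/def2-TZVP to ωB97M-V/def2-TZVP this step's barrier goes from 67.1 kcal/mol to 66.7 kcal/mol: by -0.4 kcal/mol. The 135 steps of its class computed alike show +0.7 kcal/mol in the median for that change, eight of ten between -1.7 kcal/mol and +2.5 kcal/mol: this step lies inside that span. Add the class's median to a barrier at M06-2X/def2-TZVP: in eight of ten or more of these steps the sum lay within 2.4 kcal/mol of the barrier at ωB97M-V/def2-TZVP; on a next step of the class allow for as much. This step's own sum, 67.8 kcal/mol, misses its barrier at ωB97M-V/def2-TZVP by 1.1 kcal/mol: within the allowance; taken as it is, the barrier at M06-2X/def2-TZVP misses that at ωB97M-V/def2-TZVP by 0.4 kcal/mol; this step is one of the 135 steps counted.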